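Start with the drawing. On the alkene `[CH2:6]=[CH:7]C(N)=O`, C7 carries the amide group, and C6 is a methylene end with no group on it. On the peracid `N#Cc1ccc([C:3](=[O:4])[O:1][OH:10])cc1`, O10 is the end oxygen of the peroxy chain: it carries H10 and is joined to O1, and O1 sits on C3. C3 also carries O4 as its carbonyl oxygen and is joined to the benzene ring, with a cyano group on the ring opposite C3. The full step as drawn is `NC(=O)[CH:7]=[CH2:6].N#Cc1ccc([C:3](=[O:4])[O:1][OH:10])cc1>>NC(=O)[C@H:7]1[CH2:6][O:10]1.N#Cc1ccc([C:3]([OH:4])=[O:1])cc1`. As drawn, from left to right, this step is an epoxidation of an alkene by a peracid (the Prilezhaev reaction).

Reading the two sides against each other, C6-O10, C7-O10 and H10-O4 form, while O10-O1 and O10-H10 break. C6-C7 and C3-O4 each drop to a single bond and O1-C3 rises to a double bond.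

The forecaster reasoned that the peracid oxygen would act as an electrophile toward the double bond. It reasoned that the amide group on C7 would make the alkene a poor partner, so the barrier should be raised. The cyano group on the ring should ease the O10-O1 break somewhat, but it would not make up for the amide group. With so poor an alkene the forecaster expected the transition state to come late. O10-O1 would then be largely broken while C7-O10 would still be forming. The change in O10-O1 should thus come before the change in C7-O10. The forecaster pictured one transition state with no intermediate, and it concluded that the path would run in a single stage.

Now for the calculation. Unless something else is named, an energy here is an electronic energy at B3LYP-D3(BJ)/def2-SVP in the gas phase and a barrier is counted from the complex of the two partners. Bond orders are Wiberg bond orders in the IAO basis.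

Watching O10-O1 and C6-O10 on the way up, once 25% of the stretch of the path in which the bonds change lies behind, the electronic energy at B3LYP-D3(BJ)/def2-SVP in the gas phase has come to 17.7 kcal/mol above the complex of the two partners; C6-O10 measures 2.15 Å (bond order 0.19), C7-O10 measures 2.33 Å (0.14), H10-O4 measures 1.65 Å (0.14), O10-H10 measures 1.00 Å (0.72), O10-O1 measures 1.67 Å (0.72).

Where does the transition state lie? The transition state lies at 42% of the stretch of the path in which the bonds change. The blind forecast that the transition state would be late does not hold: at the transition state the several forming and breaking bonds stand, on average, at 28% of their change in bond order; under 40% counts as early and over 60% as late, so it is early; the per cent of the stretch measures something else, the place on the way.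

How high is the climb? The calculation gives a barrier of 29.1 kcal/mol in electronic energy above the complex of the two partners at ωB97M-V/def2-TZVP//B3LYP-D3(BJ)/def2-SVP in the gas phase. The path itself stands at a barrier of 20.1 kcal/mol in electronic energy above the complex of the two partners at B3LYP-D3(BJ)/def2-SVP in the gas phase. The blind forecast of 18.0 kcal/mol for the barrier in electronic energy above the complex of the two partners at B3LYP-D3(BJ)/def2-SVP in the gas phase was 2.1 kcal/mol too low.

Do the bonds change together or one after the other? Along the path O10-H10 lags behind O10-O1. As for the two oxygen bonds named in the reasoning above, the blind forecast that O10-O1 would change before C7-O10 along the path has the numbers leaning its way: they put O10-O1 ahead, though not by enough on every measure for a firm call. The forecast that the path would run in one stage holds: the path has a single stage.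

H10 is the atom to watch next. Along the path H10-O4 and O10-H10 change together. Reading H10-O4 and O10-H10 again, once 98% of the stretch of the path in which the bonds change lies behind, the electronic energy at B3LYP-D3(BJ)/def2-SVP in the gas phase has come to 24.6 kcal/mol below the complex of the two partners; C6-O10 measures 1.48 Å (bond order 0.91), C7-O10 measures 1.74 Å (0.78), H10-O4 measures 1.01 Å (0.69), O10-H10 measures 1.58 Å (0.16), O10-O1 measures 2.28 Å (0.03).

The path goes on beyond the point at 98% of that stretch: the energy there is still 33.4 kcal/mol above the minimum at the product end of the path. The step comes out with a reaction energy of -58.0 kcal/mol in electronic energy between the minima at the two ends of the path at B3LYP-D3(BJ)/def2-SVP in the gas phase.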